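Question: for the rearrangement `OC[C@H:2]([CH2:1][CH:4]=[CH2:7])[CH:8]=[CH2:9]>>OC/[CH:2]=[CH:8]/[CH2:9][CH2:7][CH:4]=[CH2:1]`, how does the computed barrier differ from one level of theory to another when all levels use the same optimised structures?

Answer. Start with the groups around the reacting atoms in the reactant `OC[C@H:2]([CH2:1][CH:4]=[CH2:7])[CH:8]=[CH2:9]`. C2 is a stereocentre that bears three carbon groups: a hydroxymethyl group, the vinyl group made of C8 and C9, and the allyl chain that begins at the methylene C1 and continues through C4 to the terminal methylene C7. The hydroxyl group is separated from C2 by one carbon and takes no part in the bond changes. The two terminal alkene carbons, C7 and C9, are unsubstituted, and they are the ends of a chain of six carbons running C7, C4, C1, C2, C8, C9.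

Now the bonds. In the product `OC/[CH:2]=[CH:8]/[CH2:9][CH2:7][CH:4]=[CH2:1]` C7-C9 is a new bond, while C1-C2 is lost. C4-C1 rises to a double bond and C2-C8 rises to a double bond. C7-C4 drops to a single bond, and C8-C9 drops to a single bond as well. One bond forms and one bond breaks, and both alkenes move along the chain by one position. The hydroxymethyl group ends on the alkene carbon C2. At the saddle point the reacting atoms form a ring of six atoms, in a chair shape. That saddle point and the minima on both sides were optimised at B3LYP-D3(BJ)/def2-SVP in the gas phase; every other level is a single point on those structures.

Two things are open. What does leaving the level of the optimisation do to the barrier, level by level? And how high is the barrier at each of them?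

An energy needs its convention: barriers are counted from the reactant at its lowest located minimum; unless something else is named they are given in electronic energy, in the gas phase, at B3LYP-D3(BJ)/def2-SVP.

The shifts come before the barriers, taken one functional after another. Keeping the functional and exchanging the basis set, in electronic energy in the gas phase, the change from B3LYP-D3(BJ)/def2-SVP to B3LYP-D3(BJ)/6-31G(d)//B3LYP-D3(BJ)/def2-SVP moves the barrier, counted from the reactant at its lowest located minimum, by 0.9 kcal/mol, which counts as about the same. With the next functional, in electronic energy in the gas phase, the change from B3LYP-D3(BJ)/def2-SVP to M06-2X/6-31G(d)//B3LYP-D3(BJ)/def2-SVP raises the barrier, counted from the reactant at its lowest located minimum, by 3.2 kcal/mol. On its other basis set, in electronic energy in the gas phase, the change from B3LYP-D3(BJ)/def2-SVP to M06-2X/def2-TZVP//B3LYP-D3(BJ)/def2-SVP raises the barrier, counted from the reactant at its lowest located minimum, by 3.7 kcal/mol. For the remaining level, in electronic energy in the gas phase, the change from B3LYP-D3(BJ)/def2-SVP to PBE0-D3(BJ)/def2-SVP//B3LYP-D3(BJ)/def2-SVP raises the barrier, counted from the reactant at its lowest located minimum, by 1.4 kcal/mol.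

As for the heights themselves, on the geometries optimised at B3LYP-D3(BJ)/def2-SVP, the saddle point's and those of the minima on both sides, the barrier in electronic energy above the reactant at its lowest located minimum in the gas phase comes to 32.8 kcal/mol at B3LYP-D3(BJ)/def2-SVP, 31.9 kcal/mol at B3LYP-D3(BJ)/6-31G(d), 36.0 kcal/mol at M06-2X/6-31G(d), 36.5 kcal/mol at M06-2X/def2-TZVP and 34.2 kcal/mol at PBE0-D3(BJ)/def2-SVP.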